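Student: If a paper quotes a barrier for this rearrangement, how far does that number depend on the level at which it was obtained?

Let us begin with the molecule itself, `O/C=[C:4](/O)[C:2](=[CH2:6])[NH2:7]`. C2 carries three things: the amino nitrogen N7, the terminal methylene carbon C6 through a double bond, and C4. C4 in turn bears a hydroxyl group and is doubly bonded to a further carbon that bears a second hydroxyl group. Now look at the product, `O/C=[C:4](/O)[CH2:6][C-:2]=[NH2+:7]`. The enediol fragment is still there, untouched, but it now hangs on C6. The whole step is written `O/C=[C:4](/O)[C:2](=[CH2:6])[NH2:7]>>O/C=[C:4](/O)[CH2:6][C-:2]=[NH2+:7]`.

What has to happen, read from the drawings alone? C4-C2 breaks. C4-C6 forms. So C4 moves from one carbon to its neighbour. C2-C6, drawn double in the reactant, drops to a single bond. C2-N7, drawn single in the reactant, rises to a double bond. In the product C2 is left with two neighbours, C6 and N7, and it is drawn with a formal negative charge, while N7 is drawn with a formal positive charge. At the saddle point the reacting atoms C2, C4 and C6 form a ring of three atoms.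

The structures leave the questions of energy open. How high is the climb to that saddle point? Does the height stay where it is when another level evaluates the energies? Which way does the energy of the product lie from that of the reactant?

One convention comes before any energy: the level is B3LYP-D3(BJ)/def2-SVP in the gas phase and the energies are given in electronic energy, unless something else is named; a barrier is counted from the minimum at the reactant end of the path. The saddle point and the minima on both sides of it were optimised at that level, and every other level is a single point on those structures.

The barriers come next, taken from one level to the other by name. For this migration of C4 the calculation gives the following: keeping the structures of the saddle point and of the minima on both sides as B3LYP-D3(BJ)/def2-SVP gave them, the barrier in electronic energy above the minimum at the reactant end of the path in the gas phase is 59.5 kcal/mol at B3LYP-D3(BJ)/def2-SVP, 59.4 kcal/mol at B3LYP/def2-SVP, 59.4 kcal/mol at M06-2X/def2-TZVP and 59.5 kcal/mol at ωB97M-V/def2-TZVP.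

The reaction energies deserve a paragraph of their own. At the level of the geometries the calculation gives a reaction energy of 39.8 kcal/mol in electronic energy between the minima at the two ends of the path at B3LYP-D3(BJ)/def2-SVP in the gas phase. Next comes a reaction energy of 38.7 kcal/mol in electronic energy between the minima at the two ends of the path at B3LYP/def2-SVP//B3LYP-D3(BJ)/def2-SVP in the gas phase. Then the calculation gives a reaction energy of 38.1 kcal/mol in electronic energy between the minima at the two ends of the path at M06-2X/def2-TZVP//B3LYP-D3(BJ)/def2-SVP in the gas phase. The fourth value is a reaction energy of 35.7 kcal/mol in electronic energy between the minima at the two ends of the path at ωB97M-V/def2-TZVP//B3LYP-D3(BJ)/def2-SVP in the gas phase.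

Now to your question proper, the shifts of the barrier, in the same order of levels. To start, in electronic energy in the gas phase, the change from B3LYP-D3(BJ)/def2-SVP to B3LYP/def2-SVP//B3LYP-D3(BJ)/def2-SVP moves the barrier, counted from the minimum at the reactant end of the path, by 0.1 kcal/mol, which counts as about the same. Going on, in electronic energy in the gas phase, the change from B3LYP-D3(BJ)/def2-SVP to M06-2X/def2-TZVP//B3LYP-D3(BJ)/def2-SVP moves the barrier, counted from the minimum at the reactant end of the path, by 0.1 kcal/mol, which counts as about the same. And to finish, in electronic energy in the gas phase, the change from B3LYP-D3(BJ)/def2-SVP to ωB97M-V/def2-TZVP//B3LYP-D3(BJ)/def2-SVP moves the barrier, counted from the minimum at the reactant end of the path, by 0.0 kcal/mol, which counts as about the same.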